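`CC[C:8](=O)[O:2]/[C:6](C)=[N:9]/C`

N9-C8 is the bond to be made and O2-C8 the bond to be broken in `CC[C:8](=O)[O:2]/[C:6](C)=[N:9]/C>>CC[C:8](=O)[N:9](C)[C:6](C)=[O:2]`. The step drawn here, read from left to right, is a Mumm rearrangement. The reactant, `CC[C:8](=O)[O:2]/[C:6](C)=[N:9]/C`, is a single open-chain molecule, an isoimide, with no formal charge and no ring. O2 is a bridging oxygen atom with two single bonds, one to C8 and one to C6. C8 is a carbonyl carbon: it carries a doubly bonded oxygen atom that has no label, and an ethyl group, and both stay on C8 in the product. C6 carries a methyl group and stands in a double bond to N9, and that methyl group also stays in place. N9 has two neighbours, C6 and a methyl group, and no bond to C8. Along the chain C8, O2, C6, N9, the atoms C8 and N9 are separated by O2 and C6, so the new bond joins the two ends of this four-atom stretch. The acyl unit made up of C8, its oxygen and its ethyl group thus changes partner, from O2 to N9, and no hydrogen atom changes place. In the product, `CC[C:8](=O)[N:9](C)[C:6](C)=[O:2]`, an imide, C6-O2 rises to a double bond and C6-N9 drops to a single bond, so that N9 bears C8, C6 and its methyl group, and O2 is bonded to C6 alone. Barriers from the reactant at its lowest located minimum, in electronic energy, in the gas phase, on geometries optimised at B3LYP-D3(BJ)/def2-SVP. From M06-2X/def2-TZVP to ωB97M-V/def2-TZVP this step's barrier goes from 22.3 kcal/mol to 19.8 kcal/mol: by -2.5 kcal/mol. The class's own record, 96 steps computed alike: a median move of -2.5 kcal/mol, eight of ten from -2.9 kcal/mol to -2.1 kcal/mol: this step lies inside that span. In eight of ten or more of these steps the class's median, added to the barrier at M06-2X/def2-TZVP, gave the barrier at ωB97M-V/def2-TZVP to within 0.4 kcal/mol: on a next step of the class computed alike allow for that much. For this step the sum is 19.8 kcal/mol and the barrier at ωB97M-V/def2-TZVP 19.8 kcal/mol: 0.0 kcal/mol apart, within the allowance; taken as it is, the barrier at M06-2X/def2-TZVP misses that at ωB97M-V/def2-TZVP by 2.5 kcal/mol; this step is one of the 96 steps counted.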